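I start from the bonds, and I write them against the reaction as drawn: `CO[C:8]1=[CH:6][CH:5]=[CH:1]CC1.CC[C:4]#[C:9]C(C)=O>>CC[C:4]1=[C:9](C(C)=O)[C@@:8]2(OC)CC[C@@H:1]1[CH:5]=[CH:6]2`. C8-C9 forms. C1-C4 forms. Nothing breaks outright. C9-C4 drops to a double bond. C8-C6 drops to a single bond, C5-C1 drops to a single bond, and C6-C5 rises to a double bond. C8 carries the methoxy group, C9 the acetyl group and C4 the ethyl group. The reacting atoms C8, C6, C5, C1, C4 and C9 form a ring of six atoms at the transition state.

As drawn, from left to right, this step is a Diels-Alder reaction with an alkyne as the dienophile. Turning an acyl group about its bond to the alkyne carbon can give more than one saddle point, and only one of them is given here, so its barrier is not shown to be the lowest; in a check of twelve reactions of ester and ketone alkynes (b3lyp-d3bj with def2-svp, three starts each, one group turned) two or three were found, the next about as high as the lowest on ten.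

Now I pin down what I mean by the barrier. How high is it? In which kind of energy? Counted from where? I need a convention before I can answer. Energies are given in electronic energy at ωB97M-V/def2-TZVP//B3LYP-D3(BJ)/def2-SVP in the gas phase and a barrier is counted from the separated molecules, unless something else is named.

My base case is the bare electronic climb from the two separated molecules. The calculation gives a 17.8 kcal/mol barrier at ωB97M-V/def2-TZVP//B3LYP-D3(BJ)/def2-SVP in the gas phase, in electronic energy, above the separated molecules.

I go through the kinds of energy one at a time. The first move brings me to a 19.2 kcal/mol barrier at ωB97M-V/def2-TZVP//B3LYP-D3(BJ)/def2-SVP in the gas phase, in electronic energy with zero-point energy, above the separated molecules.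

Enthalpy is next on my list. The enthalpy of activation is the enthalpy of the saddle point minus the enthalpy of the starting point of the count. Here I write down an 18.6 kcal/mol barrier at ωB97M-V/def2-TZVP//B3LYP-D3(BJ)/def2-SVP in the gas phase, in enthalpy, above the separated molecules.

Now free energy. I take the harmonic treatment and get a 33.8 kcal/mol barrier at ωB97M-V/def2-TZVP//B3LYP-D3(BJ)/def2-SVP in the gas phase, in free energy (harmonic, 1 atm), above the separated molecules.

I switch the treatment of the low modes. The entry for that is a 33.9 kcal/mol barrier at ωB97M-V/def2-TZVP//B3LYP-D3(BJ)/def2-SVP in the gas phase, in free energy (low modes after Grimme, 1 atm), above the separated molecules.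

One setting remains, the standard state. I go back to the harmonic modes and change it. This gives a 31.9 kcal/mol barrier at ωB97M-V/def2-TZVP//B3LYP-D3(BJ)/def2-SVP in the gas phase, in free energy (harmonic, 1 M), above the separated molecules.

With both changes in place, I arrive at a 32.0 kcal/mol barrier at ωB97M-V/def2-TZVP//B3LYP-D3(BJ)/def2-SVP in the gas phase, in free energy (low modes after Grimme, 1 M), above the separated molecules.

That settles the kinds of energy. Now I move the zero. The two molecules can meet in a complex, and I count from there. The same saddle point then carries a 24.1 kcal/mol barrier at ωB97M-V/def2-TZVP//B3LYP-D3(BJ)/def2-SVP in the gas phase, in electronic energy, above the complex of the two partners.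

How far apart do the two zeros lie? Counted from the complex of the two partners the barrier in electronic energy at B3LYP-D3(BJ)/def2-SVP in the gas phase is 8.9 kcal/mol higher than counted from the separated molecules. One caution: in a basis of this size each partner borrows the other's basis functions once the two are close, which lowers the complex and the transition state by a few kcal/mol against the separated molecules (basis-set superposition).

I repeat the count from the complex in free energy. There I note a 27.9 kcal/mol barrier at ωB97M-V/def2-TZVP//B3LYP-D3(BJ)/def2-SVP in the gas phase, in free energy (harmonic, 1 M), above the complex of the two partners.

That leaves the far end of the path. Where does the step lead?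

The step has a -32.1 kcal/mol reaction energy at B3LYP-D3(BJ)/def2-SVP in the gas phase, in electronic energy, between the minima at the two ends of the path.

The step has a -35.7 kcal/mol reaction energy at ωB97M-V/def2-TZVP//B3LYP-D3(BJ)/def2-SVP in the gas phase, in electronic energy, between the minima at the two ends of the path.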